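What could the forecaster see, and what lay out of its sight? It had the drawn structures, the bonds that change, the level, the medium and the question; every number of the calculation stayed hidden from it. The reaction as drawn is `CC[C:9]1=[CH:4][CH:3]=[CH:2][S:8][C:5]1(C)C>>CC[C:9](/[CH:4]=[CH:3]\[CH:2]=[S:8])=[C:5](C)C`. As drawn, from left to right, this step is a six-electron ring opening of a 2H-thiopyran, in which the bond from sulfur to the saturated ring carbon breaks, to an open-chain thiocarbonyl compound with a cis middle double bond.

Take the drawing atom by atom. The reactant is a six-membered ring with one sulfur atom in it. S8 is bonded to C2 and to C5. C5 carries two methyl groups and is bonded to C9, and C9 carries the ethyl group. The ring holds two double bonds, C9-C4 and C3-C2. Which bond has to be watched? S8-C5, the one bond marked to break. On the product side S8-C2, C5-C9 and C4-C3 are drawn double, and C9-C4 and C3-C2 are drawn single.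

What could be reasoned from these lines alone? The forecaster reasoned that a carbon-sulfur bond to a fully substituted carbon would be weak. It thought that the ethyl group on C9 would lend some stabilisation to the developing C5-C9 double bond. The forecaster mistook a thioaldehyde for a poorer acceptor of the pi electrons than a carbonyl (it is the better acceptor, though its pi bond is weaker), and so judged that the open form should lie above the ring. The forecaster concluded that the transition state would be late, with the ring largely opened and S8-C5 stretched well past a normal bond length. The forecaster reasoned that the height of the barrier would depend on how far the open form lay above the ring.

Three questions lie ahead: the geometry at the saddle point, the state of the bonds there, and the height of the climb. A sceptic asks something prior to all of them: is there a true saddle point between the two ends? The optimised structure between them has a single imaginary frequency of 218i cm-1.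

How far apart do the two atoms of the breaking bond stand at that point? The path opens with an S8-C5 distance of 1.86 Å at the reactant end of the path, and the saddle point has an S8-C5 distance of 2.66 Å at the transition state. The forecast of 2.35 Å for S8-C5 came out 0.31 Å too short.

How much bonding remains across that gap? The bond orders are of Wiberg's kind, in the IAO basis and the charges are IAO charges, at B3LYP-D3(BJ)/def2-SVP. The stretched bond stands at an S8-C5 bond order of 0.27 at the transition state, and S8-C5 has made 74% of its change in bond order. What of the other bonds along the chain? The chain shows an S8-C2 bond order of 1.56, a C5-C9 bond order of 1.44 and a C4-C3 bond order of 1.45. It also shows a C9-C4 bond order of 1.33 and a C3-C2 bond order of 1.36.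

Where on the path does all this place the saddle point? The blind forecast that the transition state would be late holds: the transition state is late. Along the path the bonds change in one stage.

And what charge do the two atoms of the breaking bond carry? For the sulfur end the calculation has 0.16 e on S8 at the reactant end of the path, then -0.08 e on S8 at the transition state. For the carbon end the computed values are -0.01 e on C5 at the reactant end of the path, then 0.12 e on C5 at the transition state.

That leaves the energies, and they need a convention. Here the level is ωB97M-V/def2-TZVP//B3LYP-D3(BJ)/def2-SVP in the gas phase, energies are told in electronic energy and a barrier is measured from the reactant at its lowest located minimum, save where something else is named. Where does the open form lie against the ring? The opening carries a reaction energy of 21.1 kcal/mol in electronic energy between the reactant and the product, each at its lowest located minimum at ωB97M-V/def2-TZVP//B3LYP-D3(BJ)/def2-SVP in the gas phase.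

Does a surrounding medium change the height of the climb? Going from the gas phase to the SMD (solvation model based on density) continuum model of acetonitrile at B3LYP-D3(BJ)/def2-SVP, in electronic energy, moves the barrier, counted from the reactant at its lowest located minimum, by 0.3 kcal/mol: the two values count as about the same. Next, going from the gas phase to the SMD (solvation model based on density) continuum model of toluene at B3LYP-D3(BJ)/def2-SVP, in electronic energy, moves the barrier, counted from the reactant at its lowest located minimum, by 0.3 kcal/mol: the two values count as about the same.

Last comes the climb itself, asked of several methods. The barrier in electronic energy above the reactant at its lowest located minimum in the gas phase, always with the saddle point and the minima on both sides as optimised at B3LYP-D3(BJ)/def2-SVP, comes to 23.5 kcal/mol at B3LYP-D3(BJ)/def2-SVP, 23.7 kcal/mol at B3LYP-D3(BJ)/def2-TZVP, 29.9 kcal/mol at M06-2X/6-31G(d), 29.7 kcal/mol at ωB97X-D/def2-SVP and 32.0 kcal/mol at ωB97M-V/def2-TZVP. The blind forecast of 28.0 kcal/mol for the barrier in electronic energy above the reactant at its lowest located minimum at ωB97M-V/def2-TZVP//B3LYP-D3(BJ)/def2-SVP in the gas phase came out 4.0 kcal/mol too low.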